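For the step `c1ccc2c(c1)[nH]c(n2)NCC[N:8](CCNc1[nH]c2ccccc2n1)C.[CH3:2][Br:4]>>c1c2nc(NCC[N+:8](C)(CCNc3nc4ccccc4[nH]3)[CH3:2])[nH]c2ccc1.[Br-:4]`, how high is the barrier, and how long are N8-C2 and C2-Br4 in the transition state?

The forecaster could see the structures, the bonds that change, the level and the medium; it could not see any number of the calculation. The two reactants are the substrate `[nH]1c2c(cccc2)nc1NCC[N:8](C)CCNc1[nH]c2c(n1)cccc2` and the bromomethane `[CH3:2][Br:4]`. N8 of the substrate bears one methyl group and two ethylene arms, and each arm carries an amino group joined to a benzimidazole. The two bonds that change are N8-C2, which forms, and C2-Br4, which breaks. The step is a substitution of halide by a tertiary amine.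

The forecaster reasoned that two neutral molecules would become a charge-separated pair. It thought that this separation of charge would make the intrinsic barrier considerable. The forecaster pictured the nitrogen-hydrogen groups of the flexible arms folding around the departing bromide. It reasoned that these contacts would reduce the electronic climb from the separate molecules. The forecaster argued that bringing two molecules together would add a free energy cost, and that freezing the arms around the bromide would add a further penalty. It concluded that the free energy barrier would be the balance of these terms. For the geometry, the forecaster expected the bromide contacts to ease the departure of the leaving group. It argued that the ionic character would demand substantial stretching of C2-Br4 beyond its normal length. The forecaster expected N8-C2 to stay noticeably longer than a finished ammonium bond.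

The energies and structures come from a neural network potential named OrbMol v2. The zero is the separate molecules, in gas-phase free energy (298 K, 1 atm, Grimme's treatment of low modes), save where noted. The calculation arrives at a barrier of 39.7 kcal/mol. The blind forecast of 23.0 kcal/mol for the barrier was 16.7 kcal/mol too low. The path started from a single initial conformer.

The bonds and charges at the saddle point come next. GFN2-xTB yielded both the charges and the Wiberg bond orders. The optimised saddle point shows N8-C2 with a bond order of 0.39 at the transition state and C2-Br4 with a bond order of 0.55. Between the two reactants, the substrate has given up charge at the saddle point, and the bromomethane has taken up charge at the transition state.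

Now the lengths. The new bond appears as N8-C2 measuring 1.49 Å at the end of the path, beside N8-C2 of length 1.94 Å in the transition state. The forecast of 2.05 Å for N8-C2 ended up 0.11 Å too long. The bond to bromine appears as C2-Br4 measuring 1.94 Å at the path's reactant end, beside a C2-Br4 length of 2.48 Å in the transition structure. The forecast of 2.47 Å for C2-Br4 was 0.01 Å too short. The potential mimics ωB97M-V/def2-TZVPD.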